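Take the reaction as drawn, and look at which groups sit on its reacting atoms: `FC(F)(F)c1ccc([N:4]=[N+:5]=[N-:9])cc1.c1cc([C:1]#[CH:8])ccn1>>FC(F)(F)c1ccc(-[n:4]2[n:5][n:9][c:1](-c3ccncc3)[cH:8]2)cc1`. The step drawn here, read from left to right, is a 1,3-dipolar cycloaddition of an azide to an alkyne.

What sits on N4? You find a benzene ring joined directly to it, and that ring carries a trifluoromethyl group at the position opposite N4. Follow the chain of the azide and you reach N5, with a formal plus charge, and then N9, with a formal minus charge. N9 is the end of the chain, and N5 is its only neighbour.

Now the second molecule, `[CH:8]#[C:1]c1ccncc1`. What do you see at its triple bond? C1 carries a pyridine ring, attached at the position opposite the ring nitrogen, and C8 is the end of the alkyne and carries one hydrogen.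

On the right stands one molecule, `FC(F)(F)c1ccc(-[n:4]2[cH:8][c:1](-c3ccncc3)[n:9][n:5]2)cc1`, with a new ring of five atoms, three nitrogens and two carbons. Which bonds are new? Two bonds form: N4-C8 and N9-C1. The nitrogen with the benzene ring is therefore joined to the carbon with the hydrogen, and the end nitrogen is joined to the carbon with the pyridine ring. In the new ring, C8 stands between N4 and C1.

And which bonds are gone? No atom leaves its neighbour as drawn. C8-C1 starts as a triple bond and ends as a ring bond. N4-N5 and N5-N9 start as the double bonds of the azide and end as ring bonds, and the formal charges on N5 and N9 are absent from the product.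

The geometries come from B3LYP-D3(BJ)/def2-SVP and stay the same at both levels; electronic energies in the gas phase are used throughout; each reaction energy is taken between the separate, relaxed molecules of the two sides. From M06-2X/def2-TZVP to ωB97M-V/def2-TZVP this step's reaction energy goes from -68.6 kcal/mol to -72.2 kcal/mol; that is a shift of -3.6 kcal/mol. In this class, with 427 steps counted, the same change of level shifts the reaction energy by -3.5 kcal/mol in the median, by -4.5 kcal/mol to -3.1 kcal/mol in eight of ten; among those counted, this step lies inside that span. For a further step in this class, the class's rule gives its reaction energy at ωB97M-V/def2-TZVP as the one at M06-2X/def2-TZVP less 3.5 kcal/mol, with a margin of 1.0 kcal/mol, that span's farthest reach from its median; such a margin covers the move from one level to the other and says nothing of the error left at the second. On this step: -68.6 kcal/mol less 3.5 kcal/mol gives -72.1 kcal/mol, where ωB97M-V/def2-TZVP gives -72.2 kcal/mol; the difference, 0.1 kcal/mol, is inside the margin.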